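Read the groups off the drawing: `C[C:1](C)=[S+:4][O-:8].COC[C:9]#[C:5]C>>COC[C:9]1=[C:5](C)[C:1](C)(C)[S:4][O:8]1`. Two methyl groups sit on C1, and C1 is joined by a double bond to S4. S4 carries the positive charge and is bonded to O8, which carries the negative charge. On the other partner, C5 bears a methyl group and C9 bears a methoxymethyl group, with a triple bond between those two carbons. Two bonds form: C1-C5 and O8-C9. C1-S4 drops to a single bond, and C5-C9 is drawn as a double bond in the product. The product holds a five-membered ring of C1, S4, O8, C9 and C5, with the methoxymethyl group on the ring carbon C9 and both methyl groups still on C1.

As drawn, from left to right, this step is a 1,3-dipolar cycloaddition of a sulfine (a thiocarbonyl oxide) to an alkyne.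

How high is the barrier to this step? A chemist planning a reaction asks for one number, yet a single saddle point can be quoted in several ways. Which ways does the calculation offer, and where does each one land? And where does the step end up?

Before any figure, we need the setting, unless another is named: electronic energy, ωB97M-V/def2-TZVP//B3LYP-D3(BJ)/def2-SVP, the gas phase, with a barrier measured from the separated molecules. On that footing the calculation finds a 24.1 kcal/mol barrier in electronic energy above the separated molecules at ωB97M-V/def2-TZVP//B3LYP-D3(BJ)/def2-SVP in the gas phase.

What becomes of that figure once the vibrations of the molecules are counted at their zero point? The answer is a 25.3 kcal/mol barrier in electronic energy with zero-point energy above the separated molecules at ωB97M-V/def2-TZVP//B3LYP-D3(BJ)/def2-SVP in the gas phase. And what does enthalpy make of the same saddle point? Here we come to a 24.6 kcal/mol barrier in enthalpy above the separated molecules at ωB97M-V/def2-TZVP//B3LYP-D3(BJ)/def2-SVP in the gas phase.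

The quantity that enters a rate is the cost of reaching the saddle point from the starting molecules at a given temperature and standard state.

So what is that quantity for this step? In the harmonic treatment the computed value is a 39.7 kcal/mol barrier in free energy (harmonic, 1 atm) above the separated molecules at ωB97M-V/def2-TZVP//B3LYP-D3(BJ)/def2-SVP in the gas phase. How does the treatment of the low modes bear on it? Handling them after Grimme brings a 39.6 kcal/mol barrier in free energy (low modes after Grimme, 1 atm) above the separated molecules at ωB97M-V/def2-TZVP//B3LYP-D3(BJ)/def2-SVP in the gas phase.

One choice remains on the list, the standard state. Going back to the harmonic treatment, the other standard state gives a 37.8 kcal/mol barrier in free energy (harmonic, 1 M) above the separated molecules at ωB97M-V/def2-TZVP//B3LYP-D3(BJ)/def2-SVP in the gas phase. With the Grimme treatment, the same standard state gives a 37.7 kcal/mol barrier in free energy (low modes after Grimme, 1 M) above the separated molecules at ωB97M-V/def2-TZVP//B3LYP-D3(BJ)/def2-SVP in the gas phase.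

Where does the step lead, once the ring stands?

One calculation reports a -50.1 kcal/mol reaction energy in electronic energy between the minima at the two ends of the path at B3LYP-D3(BJ)/def2-SVP in the gas phase.

Another reports a -41.7 kcal/mol reaction energy in electronic energy between the minima at the two ends of the path at ωB97M-V/def2-TZVP//B3LYP-D3(BJ)/def2-SVP in the gas phase.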